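The question is how far along its path the saddle point of this step lies, and where that position stands among the steps of its class.

In the reaction as drawn, `Cl[C:4]#[N+:2][O-:7].COc1ccc(C[C:6]#[CH:5])cc1>>COc1ccc(C[c:6]2[c:4](Cl)[n:2][o:7][cH:5]2)cc1`, a chlorine atom sits on C4 of one reactant, at the end of the chain of C4, N2 and O7. C4 carries the chlorine atom and its triple bond to N2, and nothing else. N2 bears a formal positive charge. O7, at the other end of the chain, bears a formal negative charge and no further group. In the other reactant the two reacting carbons are those of the terminal triple bond. C5 bears a hydrogen atom, and C6 bears a methylene group. That methylene group links C6 to a benzene ring, which has a methoxy group in the para position. No reacting atom bears the benzene ring directly.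

The step drawn here, read from left to right, is a 1,3-dipolar cycloaddition of a nitrile oxide to an alkyne.

Two bonds form between the reactants. C4-C6 joins the chlorine-bearing carbon to the alkyne carbon that holds the methylene group, and O7-C5 joins the oxygen to the terminal alkyne carbon. C4-N2 and C6-C5, each drawn as a triple bond in the reactants, stand as ring bonds in the product. No bond breaks, and every atom of both reactants is found again in the product. The ring of the product has five atoms, running from C4 through N2, O7 and C5 to C6 and closing back on C4. The chlorine atom stays on C4, the hydrogen atom stays on C5, and the methylene group stays on C6, so chlorine and the methylene group stand on neighbouring ring atoms of the product. The product is drawn with no formal charges. At the saddle point the reacting atoms form a ring of five atoms, with C4-C6 and O7-C5 both still forming. How far these two bonds have come at that point is the measure that the question asks for.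

A bond's progress is the share made of its change in Wiberg bond order from end to end of the path; the energies, electronic, in the gas phase, at B3LYP-D3(BJ)/def2-SVP, count from the complex of the two partners. 12.6 kcal/mol is the barrier, -84.3 kcal/mol the reaction energy. The saddle point in numbers: C4-C6 2.30 Å (bond order 0.22) and O7-C5 2.36 Å (bond order 0.19). The 129 steps of its class, computed alike, have a median of 18% for how far the two forming bonds have come at the saddle point, and eight of ten lie between 16% and 20%; here it is 17% on the mean: this step lies at the lower edge of that span, within a point of its end. These steps split at their median reaction energy, -76.2 kcal/mol: the more downhill half has its saddle points at a median of 17%, the other half at 19%: in this class the bonds have come less far at the saddle points of the more downhill steps; this step is of the more downhill half. Taken class by class, 154 classes computed alike: the classes' saddle points lie at a median of 26% in the third with the most downhill median reaction energies (-108.0 kcal/mol to -35.0 kcal/mol), 39% in the middle third, 51% in the third at the uphill end (-10.0 kcal/mol to +38.3 kcal/mol); this step's class, at -76.2 kcal/mol, belongs to the first third; for related steps textbooks know this direction, the more downhill the earlier the saddle point, as the Hammond postulate. On a next step of this step's class allow for 2 points to either side of the class's median: eight of ten or more of its steps lie within that; less far the more downhill that next step is.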